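At the reactant end of the path, before any bond has started to change, there are two molecules: `C[C:9](C)=[S+:7][O-:8]` and `C[C:2]#[C:6]C(F)F`. At the other end stands one molecule, `C[C:9]1(C)[S:7][O:8][C:6](C(F)F)=[C:2]1C`.

The step drawn here, read from left to right, is a 1,3-dipolar cycloaddition of a sulfine (a thiocarbonyl oxide) to an alkyne.

What does the sulfine bring to the step? Its chain of three atoms runs C9, S7, O8. C9 is joined to S7 by a double bond and carries two methyl groups. S7 bears a formal positive charge and O8 a formal negative charge, and O8 is bonded to S7 alone.

What does the alkyne bring? Its two reacting atoms are C2 and C6, joined by a triple bond. C2 carries a methyl group. C6 carries a difluoromethyl group, whose carbon holds two fluorine atoms and one hydrogen. Neither alkyne carbon has a hydrogen of its own.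

Which new bonds appear? Two bonds form. C9-C2 joins the carbon end of the sulfine to the alkyne carbon that bears the methyl group. O8-C6 joins the oxygen end of the sulfine to the alkyne carbon that bears the difluoromethyl group.

What happens to the bonds already there? Nothing is drawn as breaking: each atom stays joined to its old neighbours. C9-S7 drops to a single bond. C2-C6 is a triple bond in the alkyne and a double bond in the product. S7-O8 is drawn single on both sides, and the formal charges on S7 and O8 are gone from the product.

What does the product carry around its ring? The drawn product holds a ring of five atoms, running C9, S7, O8, C6, C2 and back to C9. C9 now has four single bonds: to S7, to C2 and to its two methyl groups. C2 still carries its methyl group, and C6 its difluoromethyl group beside the new bond to O8. S7 and O8 carry no group at all.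

What shape do the reacting atoms take on the way? At the saddle point C9, S7, O8, C6 and C2 form a ring of five atoms.

How far a bond has come means the share that it has made of its change in Wiberg bond order between the path's two ends; energies are electronic, at B3LYP-D3(BJ)/def2-SVP, in the gas phase, counted from the complex of the two partners. 23.8 kcal/mol is the barrier, -47.9 kcal/mol the reaction energy. The saddle point has C9-C2 at 2.29 Å (bond order 0.32) and O8-C6 at 2.07 Å (bond order 0.32).

There the two forming bonds have come 31% of their way on the mean; in its class, 405 steps computed alike, the median is 30% and eight of ten lie between 28% and 31%: this step lies at the upper edge of that span, within a point of its end. Halved at the median of their reaction energies, -57.5 kcal/mol, these steps show a median of 29% at the saddle points of the more downhill half and of 30% in the other half: within a point of each other: in this class the two halves do not part; this step is of the less downhill half. Taken class by class, 87 classes computed alike: the classes' saddle points lie at a median of 27% in the third with the most downhill median reaction energies (-107.9 kcal/mol to -31.5 kcal/mol), 39% in the middle third, 51% in the third at the uphill end (-9.5 kcal/mol to +39.7 kcal/mol); this step's class, at -57.5 kcal/mol, belongs to the first third; for related steps textbooks know this direction, the more downhill the earlier the saddle point, as the Hammond postulate. In this step's class the bonds have come within 2 points of the class's median in eight of ten or more of the steps: so much to allow for on a next step of the class. The def2-SVP basis is too small for the bonds of oxidised sulfur. On the same geometries the more reliable ωB97M-V/def2-TZVP gives this step a barrier of 30.2 kcal/mol and a reaction energy of -40.4 kcal/mol. At ωB97M-V/def2-TZVP the median reaction energy for this step's class would be about -50 kcal/mol in place of -57.5 kcal/mol.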